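How far along its path from the cyclic ketone to the diene and carbon monoxide does the saddle point of this step lie, and does the step go with its class in that respect?

At the reactant end of the path, before any bond has started to change, there is a single molecule, a five-membered cyclic ketone with one double bond between carbons in its ring. The step as drawn is `F[C:7]1=[C:2](Cl)[CH2:3][C:4](=[O:6])[CH2:8]1>>[O+:6]#[C-:4].F[C:7](=[CH2:8])[C:2](Cl)=[CH2:3]`. As drawn, from left to right, this step is a cheletropic loss of carbon monoxide from a cyclic ketone to a diene.

The ring of `[O:6]=[C:4]1[CH2:8][C:7](F)=[C:2](Cl)[CH2:3]1` runs through five carbons: C4, C3, C2, C7 and C8, and C8 is bonded to C4 again. C4 is the carbonyl carbon and carries O6 through a double bond. C3 and C8 are the two methylene carbons, one on each side of C4, and each bears two hydrogens. C2 and C7 are the two alkene carbons, joined to each other by the double bond of the ring. C2 bears chlorine and C7 bears fluorine. The halogens thus stand on the carbons of the double bond, one on each, and neither stands on an atom bonded to C4. The methylene carbon C3 is the neighbour of the chlorine-bearing carbon, and C8 is the neighbour of the fluorine-bearing carbon.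

Which bonds change? Two bonds break, C8-C4 and C3-C4, and these are the two bonds that hold the carbonyl carbon in the ring. No new bond forms between atoms that were apart. C4 leaves with O6 as carbon monoxide, `[C-:4]#[O+:6]`, where C4-O6 is drawn as a triple bond with formal charges, negative on C4 and positive on O6, in place of the double bond of the ketone. The remaining four carbons stay joined as an open chain, the diene `[CH2:8]=[C:7](F)[C:2](=[CH2:3])Cl`. In it, C8-C7 rises to a double bond and C2-C3 rises to a double bond, while C7-C2 drops to a single bond. C8 and C3 are now the methylene ends of the diene, and C7 and C2 are its inner carbons, with fluorine still on C7 and chlorine still on C2. One molecule at the reactant end becomes two at the product end: carbon monoxide and the diene.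

How far a bond has come means the share that it has made of its change in Wiberg bond order between the path's two ends; energies are electronic, at B3LYP-D3(BJ)/def2-SVP, in the gas phase, counted from the minimum at the reactant end of the path. The step has a barrier of 53.9 kcal/mol and a reaction energy of +27.3 kcal/mol. At the saddle point C8-C4 measures 2.16 Å (bond order 0.39) and C3-C4 measures 2.07 Å (bond order 0.44). On the mean the two breaking bonds have come 57% of their way at the saddle point; the 333 steps of its class computed alike show a median of 58%, eight of ten between 56% and 60%: this step lies at the lower edge of that span, within a point of its end. Cut in two at their median reaction energy, +28.4 kcal/mol, these steps stand so: the less uphill half has its saddle points at a median of 57%, the other half at 58%: within a point of each other: in this class the two halves do not part; this step is of the less uphill half. Beside two other classes computed alike, from the most downhill on, each with its median reaction energy and the median of how far the bonds have come at its saddle points: 222 steps of the kind a diimide reduction of an alkene: -71.4 kcal/mol, 21%; 36 steps of the kind a transfer of two hydrogens from an amine borane to an imine: -19.1 kcal/mol, 38%; this step's own class, 333 steps: +28.4 kcal/mol, 58%. On a next step of this step's class allow for 2 points to either side of the class's median: eight of ten or more of its steps lie within that.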